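Look at what the forecaster had in front of it: the structures, the bonds that change, the level and the medium. It had no number from the calculation, and for the next few minutes you stand in the same place. Here is the step as drawn: `O=C[C:8]([CH:1]=[CH2:2])=[CH2:4].C1CC1[CH:7]=[O:6]>>O=C[C:8]1=[CH:1][CH2:2][C@H:7](C2CC2)[O:6][CH2:4]1`. As drawn, from left to right, this step is a hetero-Diels-Alder reaction of a diene with a heterodienophile. Partner A is `[CH2:2]=[CH:1][C:8](=[CH2:4])C=O`, which bears C1, C2, C4 and C8, and partner B is `[O:6]=[CH:7]C1CC1`, which bears O6 and C7.

Read the labels with me. C8 carries the formyl group and is bonded to C1 and C4. C2 and C4 are the two methylene ends of partner A. C7 is the carbonyl carbon of partner B, and it bears the cyclopropyl ring. What has to happen? Two bonds form, C2-C7 and C4-O6, and a six-membered ring closes with one oxygen in it. C1-C8 rises to a double bond. C2-C1 drops to a single bond, C8-C4 drops to a single bond and C7-O6 drops to a single bond.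

What did the forecaster make of the height of the climb? It reasoned that a carbonyl group would be a poor partner for a diene without a catalyst. The formyl group on C8 should draw electron density out of the diene and leave the pairing mismatched. The forecaster expected the barrier to pay for that mismatch.

And the two forming bonds? The forecaster expected them to be unequal. C7 should be the electrophilic end of the carbonyl group, and C2 should have a good orbital coefficient. The forecaster reasoned that C2-C7 would be the shorter bond. It expected C4-O6 to be the longer one because it mistakenly took oxygen to form bonds at longer distances (carbon-oxygen bonds are as a rule shorter than carbon-carbon bonds) and because it thought the oxygen's lone pair should engage late. The forecaster pictured both forming bonds still beyond their final lengths and the diene already distorted; it concluded that the transition state should sit midway along the path.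

Now open the calculation. Before any energy, settle the terms: energies are given in electronic energy with zero-point energy at ωB97M-V/def2-TZVP//B3LYP-D3(BJ)/def2-SVP in the gas phase, unless something else is named, and a barrier is counted from the separated molecules. Start with what the two molecules pay to reach the saddle point. In the calculation, the 23.7 kcal/mol of electronic energy to distort partner A, the 13.3 kcal/mol of electronic energy to distort partner B and the electronic interaction energy of -16.1 kcal/mol between them add up to the barrier of 20.9 kcal/mol in electronic energy above the separated molecules at B3LYP-D3(BJ)/def2-SVP in the gas phase. Does a surrounding continuum move that climb? Take one case: going from the gas phase to the SMD (solvation model based on density) continuum model of acetonitrile at B3LYP-D3(BJ)/def2-SVP, in electronic energy, moves the barrier, counted from the separated molecules, by 0.7 kcal/mol, which counts as about the same. Next comes the height itself. Method by method, the barrier in electronic energy with zero-point energy above the separated molecules in the gas phase, always with the saddle point and the minima on both sides as optimised at B3LYP-D3(BJ)/def2-SVP, comes to 22.5 kcal/mol at B3LYP-D3(BJ)/def2-SVP, 25.9 kcal/mol at M06-2X/6-311+G(d,p), 26.6 kcal/mol at M06-2X/def2-TZVP, 25.7 kcal/mol at ωB97X-D/def2-SVP and 27.2 kcal/mol at ωB97M-V/def2-TZVP. The blind forecast of 27.0 kcal/mol for the barrier in electronic energy with zero-point energy above the separated molecules at ωB97M-V/def2-TZVP//B3LYP-D3(BJ)/def2-SVP in the gas phase came out 0.2 kcal/mol too low, which counts as a hit.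

Where does the path end? It ends with a reaction energy of -23.5 kcal/mol in electronic energy with zero-point energy between the separate, relaxed molecules of the two sides at ωB97M-V/def2-TZVP//B3LYP-D3(BJ)/def2-SVP in the gas phase. The path runs in one stage, and the saddle point has a single imaginary frequency of 555i cm-1.

Now the geometry, one bond at a time. For the carbon-carbon bond, the close of the path has a C2-C7 distance of 1.53 Å at the product end of the path, and the optimised saddle point has a C2-C7 distance of 2.18 Å at the transition state. The forecast of 2.10 Å for C2-C7 came out 0.08 Å too short, which counts as a hit. Turn to the carbon-oxygen bond, where the close of the path has a C4-O6 distance of 1.41 Å at the product end of the path, and the saddle point has a C4-O6 distance of 1.89 Å at the transition state. The forecast of 2.30 Å for C4-O6 came out 0.41 Å too long.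

How far have the bonds come by the saddle point? Charges are IAO charges and bond orders are Wiberg bond orders in the IAO basis, at B3LYP-D3(BJ)/def2-SVP. The two forming bonds stand at a C2-C7 bond order of 0.38 at the transition state and a C4-O6 bond order of 0.45. C2-C7 has made 39% of its change in bond order, and C4-O6 has made 45% of its change in bond order. On average the two forming bonds stand at 42% of their change in bond order, with a synchronicity of 0.93 at the transition state. The blind forecast that the transition state would be central holds: this is a central transition state.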